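In `COC(=O)C[C@@:1]1([N+:8](C)(C)[O-:7])CC[CH2:4]1>>COC(=O)C[C:1]1=[CH:4]CC1.C[N:8](C)[OH:7]`, the bond H4-O7 forms. The bond H4-C4 breaks, and the bond C1-N8 breaks. As drawn, from left to right, this step is a Cope elimination. The reactant `COC(=O)C[C:1]1([N+:8](C)(C)[O-:7])CC[CH2:4]1` is a cyclobutane in which the ring carbon C1 bears two substituents outside the ring: the nitrogen N8 and a methylene group that links C1 to a methyl ester. N8 carries a positive formal charge, two methyl groups and the oxygen O7, which carries a negative formal charge. C4 is a ring methylene bonded directly to C1, and H4 is one of its two hydrogens. H4 passes from C4 to O7, which becomes a hydroxyl oxygen. N8 leaves C1 and departs with O7 in the neutral product `CN(C)O`, dimethylhydroxylamine. C4-C1 rises to a double bond in the cyclobutene `COC(=O)C[C:1]1=[CH:4]CC1`, where C4 bears one hydrogen. Barriers are heights above the reactant at its lowest located minimum; the level is B3LYP-D3(BJ)/def2-SVP throughout, and the kind of energy is electronic; no structure was relaxed in a solvent model: each such model acts on the gas-phase geometries as they are. This step's barrier is 21.4 kcal/mol in the gas phase and 24.0 kcal/mol in a conductor-like polarizable continuum model of toluene; the shift with the change of medium is +2.6 kcal/mol. Taking the 73 counted steps of the class together, the same change of medium shifts the barrier by +2.4 kcal/mol in the median, and by +1.4 kcal/mol to +3.0 kcal/mol in eight of ten; this step belongs to those counted and lies within that span. Turning to a further step of this class, the barrier in the gas phase plus 2.4 kcal/mol serves as the estimate of the one in the conductor-like model of toluene; that estimate has a margin of 1.0 kcal/mol, the span's greatest distance from the median; the margin takes up the spread of the shift: how near a continuum model comes to a real solvent is another matter. Carried out on this step, the rule gives 21.4 kcal/mol plus 2.4 kcal/mol, that is 23.8 kcal/mol, and the calculation in the conductor-like model of toluene has 24.0 kcal/mol, and that leaves 0.2 kcal/mol, inside the margin; without the 2.4 kcal/mol of the rule the gap is 2.6 kcal/mol. This step's gas-phase barrier is better taken from ωB97M-V/def2-TZVP, which on the same geometries gives 31.8 kcal/mol.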